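Let us put both reactions on the board: `c1ccc([C:2]#[N+:5][S-:7])cc1.N#CC[CH:9]=[CH2:3]>>N#CC[C@H:9]1[S:7][N:5]=[C:2](c2ccccc2)[CH2:3]1` for the cyanomethyl member and `c1ccc([C:2]#[N+:5][S-:7])cc1.C[CH:9]=[CH2:3]>>C[C@H:9]1[S:7][N:5]=[C:2](c2ccccc2)[CH2:3]1` for the methyl member. The dipole is the same in both, with a phenyl ring on C2, N5 in the middle and S7 at the other end carrying no group at all. On the alkene, C3 is a bare methylene end in both. All the difference stands on C9. In one drawing C9 carries a methyl group, and in the other it carries a cyanomethyl group. Reading the drawings, C2-C3 forms and S7-C9 forms, C2-N5 drops from a triple to a double bond, and C3-C9 drops to a single bond. The product is a five-membered ring with sulfur, nitrogen and three carbons in it. So the change sits directly on an atom that gains a bond, with one methylene between the cyano group and that atom.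

What should such a change do to the barrier? The forecaster reasoned that the dipole would donate from its filled orbitals into the empty orbital of the alkene. The forecaster argued that a group pulling density out of the alkene would speed the reaction. The methyl group was thought to be a weak donor that would raise the alkene's orbitals. The cyanomethyl group should withdraw through its methylene and should lower the empty orbital of the alkene. The forecaster judged that the intervening methylene would weaken this effect. Without solvent the polar cyano group might also find a favourable electrostatic contact with the dipole. The forecaster concluded that the cyanomethyl alkene would have the lower barrier and that the remote position of the cyano group would limit the gap.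

Unless something else is named, barriers are counted from the separated molecules and given in electronic energy, in the gas phase, at ωB97M-V/def2-TZVP//B3LYP-D3(BJ)/def2-SVP. On the order of the two members, the blind forecast that the cyanomethyl member would have the lower barrier holds: the barrier in electronic energy above the separated molecules at ωB97M-V/def2-TZVP//B3LYP-D3(BJ)/def2-SVP in the gas phase for the cyanomethyl member, 7.9 kcal/mol, is lower than that for the methyl member, 9.7 kcal/mol. The barrier in electronic energy above the separated molecules at ωB97M-V/def2-TZVP//B3LYP-D3(BJ)/def2-SVP in the gas phase of the cyanomethyl member lies 1.8 kcal/mol below that of the methyl member. The blind forecast of 1.5 kcal/mol for the gap by which the cyanomethyl member would lie below the other, both barriers taken in electronic energy above the separated molecules at ωB97M-V/def2-TZVP//B3LYP-D3(BJ)/def2-SVP in the gas phase, came out 0.3 kcal/mol too small, which counts as a hit.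

Now we look at each member's transition state. By bond order is meant the Wiberg bond order in the IAO basis, at B3LYP-D3(BJ)/def2-SVP. We take C2-C3 at the methylene end and S7-C9 at the carbon that holds the group, and we set the two members side by side. The two members are about the same in the mean share of their change in bond order that the two forming bonds have made, the share of its change in bond order that C2-C3 has made, the share of its change in bond order that S7-C9 has made and the synchronicity, all at the transition state. Along the path, the transition state is early in both members. For the end of the step, with the ring closed, the reaction energy in electronic energy between the separate, relaxed molecules of the two sides at ωB97M-V/def2-TZVP//B3LYP-D3(BJ)/def2-SVP in the gas phase for the methyl member, -52.4 kcal/mol, and that for the cyanomethyl member, -53.1 kcal/mol, are about the same. A final pair of barriers goes on the board, and here the barrier in electronic energy above the separated molecules at B3LYP-D3(BJ)/def2-SVP in the gas phase for the cyanomethyl member, 3.5 kcal/mol, is lower than that for the methyl member, 5.0 kcal/mol.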